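`O=[C:6]([N:1]=[N+:3]=[N-:8])[C:4]1(c2ccccc2Cl)CC1`

Notes to self on this one. C6 is a carbonyl carbon with three partners: its oxygen, the azide nitrogen N1, and C4. C4 is a carbon of a three-membered ring; besides C6 it carries a phenyl ring with a chlorine on the ring carbon next to the point of attachment, and its other two bonds run to the two methylene carbons of the cyclopropane. N1 starts a chain of three nitrogens, N1, N3 and N8, with the formal plus on N3 and the formal minus on N8. The step as drawn: `O=[C:6]([N:1]=[N+:3]=[N-:8])[C:4]1(c2ccccc2Cl)CC1>>[N:8]#[N:3].O=[C:6]=[N:1][C:4]1(c2ccccc2Cl)CC1`. As drawn, from left to right, this step is a Curtius rearrangement.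

The left side is one molecule, the acyl azide `[N-:8]=[N+:3]=[N:1][C:6](=O)[C:4]1(c2ccccc2Cl)CC1`. The right side is two molecules: dinitrogen, `[N:8]#[N:3]`, made up of N3 and N8, and the isocyanate `O=[C:6]=[N:1][C:4]1(c2ccccc2Cl)CC1`. New on the product side is C4-N1, a single bond from the ring carbon to the nitrogen. Gone are C4-C6 and N1-N3. C6-N1, single in the azide, rises to a double bond. C6 ends up with two partners, its oxygen and N1, each joined by a double bond. N1 also has two partners, C6 and C4. N3-N8 is drawn double on the left and triple on the right, and N3 has N8 as its sole partner. The formal charges on N3 and N8 are gone on the product side.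

Electronic energies in the gas phase are used throughout; the geometries come from B3LYP-D3(BJ)/def2-SVP and stay the same at both levels; by reaction energy is meant the difference between the separate, relaxed molecules of the two sides. At B3LYP/def2-SVP this step's reaction energy is -43.9 kcal/mol; at B3LYP-D3(BJ)/def2-SVP it is -40.4 kcal/mol: the reaction energy shifts by +3.5 kcal/mol. In this class, with 224 steps counted, the median shift is +3.2 kcal/mol, with eight of ten between +2.4 kcal/mol and +3.8 kcal/mol; this step is among those counted and lies inside that span. With a further step of this class in hand, the reaction energy at B3LYP-D3(BJ)/def2-SVP is estimated as the one at B3LYP/def2-SVP plus 3.2 kcal/mol, give or take 0.8 kcal/mol (how far that span reaches from its median); such a margin covers the move from one level to the other and says nothing of the error left at the second. This step by the rule: -43.9 kcal/mol plus 3.2 kcal/mol comes to -40.7 kcal/mol; the value computed at B3LYP-D3(BJ)/def2-SVP is -40.4 kcal/mol; the difference, 0.3 kcal/mol, is inside the margin. On the same geometries the more reliable ωB97M-V/def2-TZVP gives this step a reaction energy of -49.4 kcal/mol.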